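The bonds to be made and broken can be read straight off `CC[N+:4](=[CH2:8])[O-:9].C[C:2]([N+](=O)[O-])=[CH2:1]>>CC[N:4]1[CH2:8][C@@:2](C)([N+](=O)[O-])[CH2:1][O:9]1`. C8-C2 forms and O9-C1 forms, in the same step. Nothing in the drawing breaks outright. C8-N4 drops to a single bond, and C2-C1 drops to a single bond.

Now the two partners, the way I would look at them before planning a reaction. On the left stands the nitrone `[CH2:8]=[N+:4]([O-:9])CC`. C8 is a methylene end, double-bonded to N4; N4 carries an ethyl group and a formal plus charge; O9 is bonded to N4 and carries a formal minus charge. The other partner is the nitroalkene `[CH2:1]=[C:2](C)[N+](=O)[O-]`. C1 is a methylene end, double-bonded to C2, and C2 carries a methyl group and a nitro group.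

The chain C8, N4, O9 has two ends and the alkene has two ends, so joining end to end closes a ring. Walk round it in the product `CC[N:4]1[CH2:8][C@@:2](C)([N+](=O)[O-])[CH2:1][O:9]1`: N4, C8, C2, C1, O9, and back to N4, five atoms as drawn. The pairing decides what the chemist gets in the bottle. Carbon meets carbon at C8-C2, and oxygen goes to the methylene end at O9-C1. The nitro group therefore lands on a ring carbon next to C8, and C1 stays a methylene, now bonded to oxygen. C2 ends up with four different groups: methyl, nitro, C8 and C1, and the product is drawn as a single stereoisomer at that centre. N4 and O9 carry no formal charge in the product, and the nitro group keeps the formal charges it has on the left. Every atom of the two partners ends up in the product. At the saddle point the reacting atoms form a ring of five atoms, and the transition state is endo.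

Each number in a solvent rests on single points at the gas-phase geometries, in electronic energy at B3LYP-D3(BJ)/def2-SVP, and is set against the gas phase; the barrier is counted from the complex of the two partners; up to 0.5 kcal/mol counts as about the same. For this ring closure the calculation finds a barrier of 10.6 kcal/mol in the gas phase. The ethyl group on N4 stays as drawn from left to right. In the conductor-like model acetonitrile leaves the barrier unchanged to the tenth of a kcal/mol and toluene raises it by 0.1 kcal/mol: both count as about the same as in the gas phase. In SMD acetonitrile lowers the barrier by 0.4 kcal/mol and toluene lowers it by 0.1 kcal/mol: both count as about the same as in the gas phase. The conductor-like model and SMD lie within 0.5 kcal/mol of each other in the barrier, for each solvent. By charge is meant the IAO charge. The labelled atoms are C1 and C2 of the alkene and C8, N4 and O9 of the nitrone, and at them C8-C2 and O9-C1 form while C8-N4 and C2-C1 drop to single bonds. The labelled atoms bear 0.39 e less charge, whatever its sign, at the transition state than at the reactant end of the path. In every 100 steps computed alike whose labelled atoms bear over 0.10 e less charge, signs aside, at the transition state, acetonitrile in the conductor-like model lowers the barrier in 31, raises it in 32 and leaves it about the same in 37: this step belongs to the 37 with about the same barrier; in SMD acetonitrile leaves this step's barrier about the same.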